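On seeing `C=CCSC(=C)N(C)C` next to `C=CCCC(=S)N(C)C`, the forecaster thought of a sigmatropic shift of the thio-Claisen kind. The drawn structures allow that reading. In the labelled reactant `CN(C)[C:7]([S:3][CH2:6][CH:2]=[CH2:1])=[CH2:4]`, sulfur S3 joins the allyl methylene C6 to carbon C7, and C7 also carries the dimethylamino group and the terminal methylene C4. In the labelled product `CN(C)[C:7](=[S:3])[CH2:4][CH2:1][CH:2]=[CH2:6]`, C4 is tied to C1, the allyl group hangs on through its other end, and C7 carries a thiocarbonyl to S3. So C4-C1 forms and S3-C6 breaks. The six atoms C4, C7, S3, C6, C2 and C1 make up the ring of reacting atoms, and its shape at the saddle point is a chair.

From there the forecaster reasoned toward the energetics. It thought that the product side would be much the more stable one, since nitrogen should support the new thiocarbonyl. The forecaster argued that the amino group on C7 should push electron density toward C4, and that this should make the departure of sulfur easy. The barrier was therefore expected to sit clearly below that of a plain allyl vinyl sulfide. For the geometry, the forecaster pictured an open chair. It reasoned that the gap between C4 and C1 should still be long, since easy loss of sulfur would call for little help from the new bond. The forecaster assumed that the sulfur-carbon bond would be noticeably stretched from its resting length, and it thought that large, soft sulfur should add to the openness. With a strongly favourable reaction energy and a cleavage thought to be not yet far gone, the forecaster concluded that the saddle point should lie on the reactant side.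

Now the optimised structures. The new carbon-carbon contact comes out as C4-C1 measuring 2.22 Å at the transition state, on its way to C4-C1 measuring 1.55 Å at the product end of the path. On that distance, the blind forecast of 2.35 Å for C4-C1 at the transition state came out 0.13 Å too long, which counts as a hit. The bond to sulfur starts as S3-C6 measuring 1.85 Å at the reactant end of the path, and the saddle point shows S3-C6 measuring 2.28 Å at the transition state. The forecast of 2.45 Å for S3-C6 came out 0.17 Å too long. The structure is a true saddle point with a single imaginary frequency of 416i cm-1, and in that motion C4-C1 makes up 66% of the stretching of the two forming and breaking bonds in the imaginary mode.

The height of the climb is the next question, and it needs a convention: the level is ωB97M-V/def2-TZVP//B3LYP-D3(BJ)/def2-SVP in the gas phase and the energies are given in electronic energy, unless something else is named; a barrier is counted from the reactant at its lowest located minimum. The chair then stands as a 24.3 kcal/mol barrier in electronic energy above the reactant at its lowest located minimum at ωB97M-V/def2-TZVP//B3LYP-D3(BJ)/def2-SVP in the gas phase. As for the height, the blind forecast of 20.0 kcal/mol for the barrier in electronic energy above the reactant at its lowest located minimum at ωB97M-V/def2-TZVP//B3LYP-D3(BJ)/def2-SVP in the gas phase came out 4.3 kcal/mol too low. The overall balance of the step is a reaction energy in electronic energy between the separate, relaxed molecules of the two sides at ωB97M-V/def2-TZVP//B3LYP-D3(BJ)/def2-SVP in the gas phase that comes to -16.8 kcal/mol.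

What remains is where along the way the saddle point sits, and lengths alone are an awkward ruler when one bond involves sulfur and the other only carbon. Bond orders are the handier measure; here the bond orders are of Wiberg's kind, in the IAO basis and the charges are IAO charges, at B3LYP-D3(BJ)/def2-SVP. The saddle point has C4-C1 with a bond order of 0.37 at the transition state and S3-C6 with a bond order of 0.51. The other bonds of the ring can be read in the same way. On the sulfur side of the ring there are C7-S3 with a bond order of 1.25 and C4-C7 with a bond order of 1.44. On the allyl side there are C6-C2 with a bond order of 1.40 and C2-C1 with a bond order of 1.51. Sulfur itself carries 0.10 e on S3 at the reactant end of the path and -0.08 e on S3 at the transition state. Followed from end to end, along the path the bonds change in one stage. Expressed as progress, C4-C1 stands at 38% of its change in bond order at the transition state, while S3-C6 stands at 46% of its change in bond order. Across the pair, the two forming and breaking bonds have made 42% of their change in bond order on average. Regarding the place of the chair between the two ends, the blind forecast that the transition state would be early does not hold: the saddle point is central.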